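The groups on the reacting atoms can be read straight off the drawing: `[NH:2]=[CH2:7].[H]/N=[C:6](O)/[CH:3]=N/[H]>>[H]/N=[C:6](\O)[CH2:7][NH:2]/[CH:3]=N\[H]`. The steps of one class all share one pattern of changing bonds between the same elements; in this step a carbon-carbon bond forms, a carbon-nitrogen bond forms, a carbon-carbon bond breaks and a carbon-nitrogen double bond becomes a single bond; the members are steps that start from two molecules, taken from a public data set and computed anew. The sorting looks at the changing bonds and at which of them share an atom, at nothing beyond in the molecules; the members hold up to 10 non-hydrogen atoms.

One molecule is the plainest imine: N2 bears one hydrogen, C7 is a methylene end with two hydrogens, and these two atoms share a double bond, with no further group at either end. The other molecule is a chain of two carbons, each capped by an imine nitrogen that bears one hydrogen. C6 carries a hydroxyl group beside its imine nitrogen. C3 carries one hydrogen beside its imine nitrogen. A single bond joins C6 and C3.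

Both ends of the imine take part in the step. The methylene end bonds to the hydroxyl-bearing carbon, so C7-C6 forms, and the imine nitrogen bonds to the other carbon of the chain, so N2-C3 forms. C6-C3 breaks, and C7-N2 drops to a single bond. At the saddle point the reacting atoms C6, C3, N2 and C7 form a ring of four atoms. The product is an open chain with the carbon and nitrogen of the imine set between C6 and C3: C6 now bears a methylene group, and C3 now bears two nitrogens.

In this class two molecules meet at the saddle point; its barriers here are measured from the separated molecules, at B3LYP-D3(BJ)/def2-SVP, on that level's own geometries and harmonic frequencies, each gas ideal at 1 atm, 298.15 K. A Gibbs free energy of activation adds to the electronic barrier the changes in zero-point energy, thermal enthalpy and, times minus the temperature, entropy. This step's barrier goes from 68.9 kcal/mol in electronic energy to 80.9 kcal/mol in free energy: by +12.0 kcal/mol. Taken alone the entropy term amounts to +12.9 kcal/mol; joining two freely moving molecules into one unit at the saddle point trades translation and rotation for vibration. 41 steps of the class are counted: their median correction is +13.5 kcal/mol, and four of five run from +12.0 kcal/mol to +14.2 kcal/mol; this step's correction lies at the lower end of that range. Adding 13.5 kcal/mol to the electronic barrier of each of these steps gave the one in free energy to within 1.5 kcal/mol in at least four cases in five: the margin to keep. This step's own sum, 82.4 kcal/mol, misses the computed 80.9 kcal/mol by 1.5 kcal/mol: inside the margin.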